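The first thought on seeing the structures would be of a borane already seated on the carbonyl oxygen, with one of its hydrogens in reach of the carbonyl carbon. The step is drawn as `CC(C)(c1c(F)c(F)c(F)c(F)c1F)[CH:9]=[O+:7][BH3-:8]>>CC(C)(c1c(F)c(F)c(F)c(F)c1F)[CH2:9][O:7][BH2:8]`. On the left, B8 carries three hydrogens and is bonded to O7, O7 is double-bonded to C9, and the formal charges are negative on B8 and positive on O7. C9 bears one hydrogen and a quaternary carbon, which in turn holds two methyl groups and a pentafluorophenyl ring. On the right, the former H8 stands on C9, B8 keeps its bond to O7, and neither atom carries a formal charge. As drawn, from left to right, this step is a hydride shift from boron to carbon in the Lewis adduct of a borane and a carbonyl compound.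

The forecaster reasoned that the coordinated boron would pull electron density through oxygen and make C9 strongly electrophilic. It reasoned that the fluorinated ring would add to that pull. It expected the formally negative boron to be eager to give up its hydride. The forecaster assumed that the quaternary carbon would stand clear of the path of H8, and it expected only a small penalty from that side. The forecaster argued that the main cost would lie in the four-membered arrangement and in bending the B8-H8 bond toward carbon. The forecaster concluded that the hydride should cross readily and guessed a barrier on that footing. The forecaster expected a strongly exothermic step to pass through a structure resembling the reactant. It expected B8-H8 to be stretched only slightly and H8-C9 to be still long. The forecaster concluded that the transition state would be early.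

Energies come next. The level is PBE0-D3(BJ)/def2-TZVP//B3LYP-D3(BJ)/def2-SVP in the gas phase and the energies are given in electronic energy with zero-point energy, unless something else is named; a barrier is counted from the minimum at the reactant end of the path. The calculation finds a -34.1 kcal/mol reaction energy in electronic energy with zero-point energy between the minima at the two ends of the path at PBE0-D3(BJ)/def2-TZVP//B3LYP-D3(BJ)/def2-SVP in the gas phase. The climb to the saddle point comes out as a barrier of 12.9 kcal/mol in electronic energy with zero-point energy above the minimum at the reactant end of the path at PBE0-D3(BJ)/def2-TZVP//B3LYP-D3(BJ)/def2-SVP in the gas phase. The blind forecast of 9.0 kcal/mol for the barrier in electronic energy with zero-point energy above the minimum at the reactant end of the path at PBE0-D3(BJ)/def2-TZVP//B3LYP-D3(BJ)/def2-SVP in the gas phase lies 3.9 kcal/mol under the calculated value.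

For the breaking bond, the path opens with B8-H8 measuring 1.22 Å at the reactant end of the path and passes through B8-H8 measuring 1.25 Å at the transition state. The forecast of 1.32 Å for B8-H8 is 0.07 Å longer than the calculated value and counts as a hit. For the forming bond, the optimised structures have H8-C9 measuring 1.10 Å at the product end of the path and H8-C9 measuring 2.04 Å at the transition state. The forecast of 1.50 Å for H8-C9 is 0.54 Å shorter than the calculated value.

Bond orders are Wiberg bond orders in the IAO basis and charges are IAO charges, at B3LYP-D3(BJ)/def2-SVP. The saddle point itself shows H8-C9 with a bond order of 0.08 at the transition state and B8-H8 with a bond order of 0.85. Around oxygen, the same structure has C9-O7 with a bond order of 1.51 and B8-O7 with a bond order of 0.56. H8-C9 stands at 6% of its change in bond order, and B8-H8 stands at 12% of its change in bond order. The two forming and breaking bonds have made 9% of their change in bond order on average. In the calculation, the path runs in one stage. The blind forecast that the transition state would be early holds: the transition state is early.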